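`Clc1ccc([NH2+:1][BH3-:5])cc1.C[C:6](C(F)(F)F)=[O:4]`

H1-O4 and H5-C6 have to form, and H1-N1 and B5-H5 have to break, in the reaction `Clc1ccc([NH2+:1][BH3-:5])cc1.C[C:6](C(F)(F)F)=[O:4]>>Clc1ccc([NH:1][BH2:5])cc1.C[C@@H:6](C(F)(F)F)[OH:4]`. As drawn, from left to right, this step is a transfer of two hydrogens from an amine borane to a carbonyl group.

The amine borane is `Clc1ccc([NH2+:1][BH3-:5])cc1`. It is para-chloroaniline with its nitrogen, N1, bound to a boron, B5. N1 carries the chlorophenyl ring, B5 and two hydrogens, one of them H1, and is drawn with a formal positive charge. B5 carries N1 and three hydrogens, one of them H5, and is drawn with a formal negative charge. The chlorine stands para to N1 on the six-membered ring, and neither the ring nor the chlorine is among the atoms that change their bonds.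

The carbonyl partner is `C[C:6](C(F)(F)F)=[O:4]`, trifluoroacetone. Its carbon, C6, carries a methyl group, a trifluoromethyl group and the doubly bonded oxygen O4, and it has no hydrogen of its own. O4 carries nothing else.

H1 passes from nitrogen to oxygen, and H5 passes from boron to carbon. C6-O4 drops to a single bond.

On the product side, `C[C@@H:6](C(F)(F)F)[OH:4]` is the secondary alcohol: C6 now bears the former H5 and is drawn as a stereocentre, and O4 bears the former H1. The other product is `Clc1ccc([NH:1][BH2:5])cc1`: N1 now has one hydrogen and B5 has two, the two atoms are still bonded, and the formal charges are gone.

Counted from the complex of the two partners: electronic energies, gas phase, geometries from B3LYP-D3(BJ)/def2-SVP throughout. At B3LYP/def2-SVP the saddle point lies 1.0 kcal/mol below the separated molecules and above the complex to which they first bind, 8.9 kcal/mol below them: the barriers here count from that complex. Keep basis-set superposition in mind: with a double-zeta basis, partners that sit close use each other's basis functions, so the complex and the saddle point both come out a few kcal/mol too low relative to the separated molecules. At B3LYP/def2-SVP this step's barrier is 7.9 kcal/mol, at B3LYP-D3(BJ)/def2-SVP 6.6 kcal/mol: a move by -1.3 kcal/mol. Eight of ten of the 155 steps of its class computed alike show a move between -2.3 kcal/mol and -0.7 kcal/mol, with a median of -1.3 kcal/mol: this step lies inside that span. For a next step of this class computed alike: add the class's median to the barrier at B3LYP/def2-SVP and allow for 1.0 kcal/mol: in eight of ten or more of these steps the sum lay that near the barrier at B3LYP-D3(BJ)/def2-SVP. For this step too the sum came within the allowance: 6.6 kcal/mol, 0.0 kcal/mol from its barrier at B3LYP-D3(BJ)/def2-SVP; without the median added the miss is 1.3 kcal/mol; this step is itself among the 155 steps counted.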